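Notes to self on this one. Start at the reactant end of the path, before any bond has started to change. The reaction as drawn: `C[C:9](C#N)=[N+:6]=[N-:1].N#C[C:3]#[CH:2]>>C[C@@:9]1(C#N)[N:6]=[N:1][C:3](C#N)=[CH:2]1`. The step drawn here, read from left to right, is a 1,3-dipolar cycloaddition of a diazo compound to an alkyne.

The diazo compound is the left-hand molecule. Its carbon, C9, carries a methyl group and a cyano group and has no hydrogen. C9 is double-bonded to N6, and N6 is double-bonded to N1. In this drawing N6 has the formal plus charge and the end atom N1 the formal minus charge. The reacting chain of three atoms runs C9, N6, N1.

The alkyne has the triple bond C2-C3. C2 is the terminal carbon and carries one hydrogen; C3 carries a cyano group. Keep the substituents straight: a cyano group sits on a reacting atom in each partner, on C9 and on C3, the methyl group sits on C9 as well, and C2 has its hydrogen and nothing else. The atoms of the cyano groups and of the methyl group carry no labels, and the drawing leaves them as they are.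

Now the connections. Two bonds form. C9-C2 is a new bond joining the diazo carbon to the terminal alkyne carbon. N1-C3 is a new bond joining the end nitrogen to the alkyne carbon that bears the cyano group. C9 and C3, the two carbons with cyano groups, end up linked through C2. C9-N6 drops to a single bond, and C2-C3 drops to a double bond. N6-N1 is drawn as a double bond on both sides of the arrow. No pair of atoms bonded at the start comes apart.

On the product side the formal charges are gone and C9, N6, N1, C3 and C2 make up a ring. C9 has four single bonds, to the methyl group, the cyano group, N6 and C2, and it is drawn as a stereocentre with one configuration. C3 keeps its cyano group and C2 keeps its hydrogen, with the double bond between them.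

At the saddle point the reacting atoms form a ring of five atoms.

Counted from the complex of the two partners, the energies are electronic, at B3LYP-D3(BJ)/def2-SVP in the gas phase; how far a bond has come is measured by the share made of its change in Wiberg bond order from end to end of the path. 16.6 kcal/mol is the barrier, -38.0 kcal/mol the reaction energy. At the saddle point C9-C2 measures 2.15 Å (bond order 0.34) and N1-C3 measures 2.41 Å (bond order 0.21). The 233 steps of its class, computed alike, have a median of 27% for how far the two forming bonds have come at the saddle point, and eight of ten lie between 23% and 30%; here it is 27% on the mean: this step lies inside that span. Of these steps the half with a reaction energy of -44.0 kcal/mol or under has its saddle points at a median of 25%, the other half at 28%: in this class the bonds have come less far at the saddle points of the more downhill steps; this step is of the less downhill half. Three classes computed alike, in the order of their median reaction energies, each with that median and with the median of how far the bonds have come at its saddle points: this step's class, 233 steps: -44.0 kcal/mol, 27%; a 4 pi electrocyclic ring closure of a pentadienyl cation, 43 steps: -19.5 kcal/mol, 29%; a loss of dihydrogen from a five-membered ring (a 1,4-elimination across the ring), 128 steps: +10.1 kcal/mol, 47%. On the same geometries the more reliable ωB97M-V/def2-TZVP puts this step's reaction energy about 7 kcal/mol lower than B3LYP-D3(BJ)/def2-SVP does, which would make it about -45 kcal/mol. At ωB97M-V/def2-TZVP the median reaction energy for this step's class would be about -49 kcal/mol in place of -44.0 kcal/mol.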